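`CC(C)(C)[N+:4](=[CH2:3])[CH-:10]/[CH:2]=[C:9](/C)[CH3:8]`

H8-C8 has to break and H8-C3 has to form in this reaction: `CC(C)(C)[N+:4](=[CH2:3])[CH-:10]/[CH:2]=[C:9](/C)[CH3:8]>>CC(C)(C)[N:4]([CH3:3])/[CH:10]=[CH:2]\[C:9](C)=[CH2:8]`. The step drawn here, read from left to right, is a [1,6] shift of hydrogen from a methyl group, cis to the dipole on the far carbon of the vinyl group, to the methylene end of a vinyl azomethine ylide, giving an N-methyl-1-aminodiene. Let me go through what is attached where. C8 is a methyl carbon on C9, and C9 also carries a second methyl group. C3 is the methylene carbon double-bonded to N4, which holds the formal positive charge and a tert-butyl group. C10, next to N4, holds the formal negative charge and is joined to C2. Between the two drawings, C8-C9 rises to a double bond, C2-C10 rises to a double bond, C9-C2 drops to a single bond and N4-C3 drops to a single bond. The tert-butyl group stays on N4, and C3 carries three hydrogens in the product. So only one hydrogen moves, from carbon to carbon.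

Three things I want to know before I care about any energy. How long are the two bonds at the saddle point? Is one of them further along than the other? What charge does H8 carry as it travels?

As a yardstick, the calculation has an H8-C8 distance of 1.12 Å at the reactant end of the path and an H8-C3 distance of 1.10 Å at the product end of the path. The saddle point has a single imaginary frequency of 925i cm-1, with H8-C3 at 1.51 Å and H8-C8 at 1.28 Å at the transition state. To compare progress I go to bond orders. Bond orders are Wiberg bond orders in the IAO basis and charges are IAO charges, at B3LYP-D3(BJ)/def2-SVP. H8-C3 stands at 34% of its change in bond order at the transition state, and H8-C8 stands at 36% of its change in bond order. H8-C8 and H8-C3 are about equally far along at the transition state. On the travelling hydrogen, the calculation has a charge of 0.13 e on H8 at the reactant end of the path and a charge of 0.13 e on H8 at the transition state.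

Where does this saddle point lie between the two ends of the path? The transition state is early, and along the path the bonds change in one stage.

Now the price of crossing it. Energies are given in electronic energy at ωB97M-V/def2-TZVP//B3LYP-D3(BJ)/def2-SVP in the gas phase and a barrier is counted from the minimum at the reactant end of the path, unless something else is named. Getting over costs a 6.3 kcal/mol barrier in electronic energy above the minimum at the reactant end of the path at ωB97M-V/def2-TZVP//B3LYP-D3(BJ)/def2-SVP in the gas phase. Where does the step finish? The calculation closes it with a -27.2 kcal/mol reaction energy in electronic energy between the minima at the two ends of the path at ωB97M-V/def2-TZVP//B3LYP-D3(BJ)/def2-SVP in the gas phase.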